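Notes to self on `[H]/N=[C:5](\C)[C:4](=C)[C:7](O)=[O:9]>>[H]/N=[C:5](\C)[O:9][C:7](O)=[C:4]=C`. Start with what sits where in `[H]/N=[C:5](\C)[C:4](=C)[C:7](O)=[O:9]`. C5 is the imine carbon: it carries the double bond to nitrogen, a methyl group, and the single bond to C4. C4 is the middle carbon, with a terminal methylene group double-bonded to it and two single bonds, one to C5 and one to C7. C7 is the carboxylic acid carbon, bearing the hydroxyl group and the carbonyl oxygen O9.

In `[H]/N=[C:5](\C)[O:9][C:7](O)=[C:4]=C` the imine carbon has changed neighbours. C4-C5 breaks and C5-O9 forms, so the whole imine unit, methyl included, is handed from carbon to oxygen. C7-O9 drops to a single bond and C7-C4 rises to a double bond. C4 then holds two double bonds, one to C7 and one to the methylene carbon, a cumulated pair. The hydroxyl group stays on C7 and the N-H bond is untouched.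

At the saddle point the reacting atoms C4, C5, O9 and C7 form a ring of four atoms. The saddle point and the minima on both sides were optimised at B3LYP-D3(BJ)/def2-SVP; the two remaining levels are single points on those structures.

Questions I want answered. How high is the barrier for this shift at the geometry's own level? What do the two single-point levels give for it? What does the product cost against the reactant? By how much does each single-point level differ from the geometry's own level?

Convention before any energy: what follows is electronic energy at B3LYP-D3(BJ)/def2-SVP in the gas phase wherever nothing else is named, with each barrier counted from the minimum at the reactant end of the path.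

Barriers: with the saddle point and the minima on both sides kept as optimised at B3LYP-D3(BJ)/def2-SVP, the barrier in electronic energy above the minimum at the reactant end of the path in the gas phase comes to 82.1 kcal/mol at B3LYP-D3(BJ)/def2-SVP, 84.4 kcal/mol at M06-2X/def2-TZVP and 83.5 kcal/mol at ωB97M-V/def2-TZVP.

Reaction energies, in the same order of levels. The geometry's own level yields a reaction energy of 48.4 kcal/mol in electronic energy between the minima at the two ends of the path at B3LYP-D3(BJ)/def2-SVP in the gas phase. Next comes a reaction energy of 45.2 kcal/mol in electronic energy between the minima at the two ends of the path at M06-2X/def2-TZVP//B3LYP-D3(BJ)/def2-SVP in the gas phase. The third entry is a reaction energy of 47.6 kcal/mol in electronic energy between the minima at the two ends of the path at ωB97M-V/def2-TZVP//B3LYP-D3(BJ)/def2-SVP in the gas phase.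

Now the shifts in the barrier against the geometry's own level. In electronic energy in the gas phase, the change from B3LYP-D3(BJ)/def2-SVP to M06-2X/def2-TZVP//B3LYP-D3(BJ)/def2-SVP raises the barrier, counted from the minimum at the reactant end of the path, by 2.3 kcal/mol. In electronic energy in the gas phase, the change from B3LYP-D3(BJ)/def2-SVP to ωB97M-V/def2-TZVP//B3LYP-D3(BJ)/def2-SVP raises the barrier, counted from the minimum at the reactant end of the path, by 1.5 kcal/mol.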